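Student: How high is the barrier for `C[C:2](C)([NH2:5])[C@@:7]1(C)O[CH2:6]1>>C[C:2]1(C)[CH2:6]O[C@:7]1(C)[NH2:5]`, and what does its transition state look like?

Tutor: The forecaster thought of a double migration across the link between C2 and C7. C6 would swing from C7 over to C2, and the amino group would cross the other way.

You asked two things, the height and the shape, and both start from the drawing. In the reactant, C2 carries two methyl groups and the amino group. C7 carries one methyl group and belongs to a three-membered ring with C6 and the oxygen. In the product, C2 carries its two methyl groups and C6, while C7 carries its methyl group, the oxygen and N5. The ring now has four members: C2, C6, the oxygen and C7. The oxygen stays bonded to C6 and to C7 on both sides of the arrow, and both drawn structures are neutral. So C7-C6 breaks and C2-N5 breaks, while C2-C6 forms and C7-N5 forms. Keep those four bonds in mind; every number below belongs to one of them.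

The forecaster pictured a compact transition state with C6 and N5 each bridging C2 and C7. It reasoned that the two bridging atoms would have to share bonding with both carbons at once, with nothing well placed to support the partly broken bonds. The forecaster reasoned that no charged intermediate and no leaving group would relieve that demand. The forecaster expected the epoxide oxygen to give some help at C7 and the nitrogen lone pair some help at C2, but it still judged the step to be costly. The forecaster argued that trading the smaller ring for the larger one and gaining a carbon bearing both oxygen and nitrogen would leave the two ends close in energy. It concluded that such a step should have its transition state near the midpoint, with the bonds partly made and partly broken. The forecaster pictured C6 about equally far from C2 and C7, with the forming C2-C6 slightly longer than the breaking C7-C6.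

Now we open the calculation and take the same questions in turn: the height, then the lengths, then the look of the transition state. Unless something else is named, an energy here is an electronic energy at ωB97M-V/def2-TZVP on geometries from B3LYP-D3(BJ)/def2-SVP in the gas phase, and a barrier is counted from the minimum at the reactant end of the path. In the calculation, the barrier in electronic energy above the minimum at the reactant end of the path in the gas phase, always with the saddle point and the minima on both sides as optimised at B3LYP-D3(BJ)/def2-SVP, comes to 93.7 kcal/mol at B3LYP-D3(BJ)/def2-SVP, 96.5 kcal/mol at M06-2X/def2-TZVP and 94.2 kcal/mol at ωB97M-V/def2-TZVP. The blind forecast of 55.0 kcal/mol for the barrier in electronic energy above the minimum at the reactant end of the path at ωB97M-V/def2-TZVP//B3LYP-D3(BJ)/def2-SVP in the gas phase came out 39.2 kcal/mol too low.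

Next comes the geometry. On the side of the new bond to C6, the optimised structure has a C2-C6 distance of 2.76 Å at the transition state, on the way to a C2-C6 distance of 1.54 Å at the product end of the path. The blind forecast of 2.05 Å for C2-C6 at the transition state came out 0.71 Å too short. The ring bond starts from a C7-C6 distance of 1.47 Å at the reactant end of the path, and then comes a C7-C6 distance of 2.27 Å at the transition state. The forecast of 2.00 Å for C7-C6 came out 0.27 Å too short. The amino group has two contacts of its own to look at. Its new bond shows a C7-N5 distance of 1.53 Å, on the way to a C7-N5 distance of 1.42 Å at the product end of the path. Its old bond goes from a C2-N5 distance of 1.47 Å at the reactant end of the path to a C2-N5 distance of 1.76 Å at the transition state.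

The saddle point carries a single imaginary frequency of 570i cm-1. Of the stretching of the four forming and breaking bonds in the imaginary mode, C2-N5 makes up 70%, while of the stretching of the four forming and breaking bonds in the imaginary mode, C2-C6 makes up 27%.

Bond orders come next: the charges are IAO charges and the bond orders are of Wiberg's kind, in the IAO basis, at B3LYP-D3(BJ)/def2-SVP. The bond order of C2-C6 at the transition state, 0.13, is smaller than that of C7-N5, 0.81, and the bond order of C2-N5 at the transition state, 0.59, is larger than that of C7-C6, 0.02. Charges belong here as well, for C6 and N5. The step starts from C6 with a charge of -0.07 e at the reactant end of the path, and the saddle point has C6 with a charge of -0.59 e at the transition state. For the amino nitrogen, the same two points give N5 with a charge of -0.56 e at the reactant end of the path and N5 with a charge of -0.39 e at the transition state.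

Last comes the look of the transition state as a whole. For the two bonds at C7, C7-C6 has covered 99% of the way to its product bond order, and C7-N5 has covered 75% of the way to its product bond order. For the two bonds at C2, C2-N5 has covered 42% of the way to its product bond order, and C2-C6 has covered 13% of the way to its product bond order. On average the four forming and breaking bonds stand at 57% of their change in bond order. The blind forecast that the transition state would be central holds: this is a central transition state.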